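An alkyne carbon and a hydroxyl group sit on the same methylene carbon of one partner, and a hydroxyl group and an isopropenyl group sit on the carboxyl carbon of the other: `C#[C:6][CH2:1][OH:4].C=C(C)[C:5](O)=[O:2]>>[O:4]=[CH2:1].C#[C:6][C:5](O)(C(=C)C)[OH:2]`. A carbon-carbon bond forms, a hydrogen-oxygen bond forms, a carbon-carbon bond breaks, a hydrogen-oxygen bond breaks, a carbon-oxygen single bond becomes a double bond and a carbon-oxygen double bond becomes a single bond: this step and the other members of its class, steps that start from two molecules, taken from a public data set and computed anew, share this pattern of bonds. Of a structure only the changing bonds, and which of them have an atom in common, decide on membership; 10 non-hydrogen atoms is the largest member's size.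

What does each molecule bring to the step? Propargyl alcohol is a chain of three carbons. C1 is its methylene carbon, bonded to the hydroxyl oxygen O4, which carries H4, and to C6, the inner carbon of a triple bond whose outer carbon bears one hydrogen. Methacrylic acid is a carboxylic acid. C5 is its carboxyl carbon, double-bonded to O2 and single-bonded to a second oxygen, which carries a hydrogen, and to the isopropenyl group, an alkene carbon with a methyl group and a methylene end.

Which bonds change between these atoms? C1-C6 breaks and C6-C5 forms, and the alkynyl group passes from C1 to C5. O4-H4 breaks and O2-H4 forms, and H4 passes from O4 to O2. C1-O4 rises to a double bond, and C5-O2 drops to a single bond. At the saddle point the reacting atoms form a ring of six atoms: C1, O4, H4, O2, C5 and C6.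

What is new in the products? C1 and O4 make up formaldehyde. In the second product, C5 bears two hydroxyl groups, the alkynyl group and the isopropenyl group, and its carbonyl group is gone.

Both barriers are electronic energies in the gas phase, counted from the separated molecules, on geometries from B3LYP-D3(BJ)/def2-SVP. This step's barrier reads 46.5 kcal/mol at B3LYP-D3(BJ)/def2-SVP and 56.1 kcal/mol at ωB97M-V/def2-TZVP, a move by +9.6 kcal/mol. Among the 119 steps of its class computed alike the median move is +9.9 kcal/mol; between +7.4 kcal/mol and +12.7 kcal/mol lie eight of ten: this step lies inside that span. To estimate the barrier at ωB97M-V/def2-TZVP of a next step computed alike, take its barrier at B3LYP-D3(BJ)/def2-SVP, add the median of the class and keep 2.8 kcal/mol as allowance; eight of ten or more of the counted steps lay inside. With nothing added this step's barriers at B3LYP-D3(BJ)/def2-SVP and at ωB97M-V/def2-TZVP lie 9.6 kcal/mol apart; with the median added the sum reads 56.4 kcal/mol and misses by 0.3 kcal/mol: within the allowance. The 119 steps counted include this step.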